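Let us put the two partners on the board and read what sits where. In `CC[C:9]#[N+:4][O-:3]` the ethyl group stands on C9, C9 is triple-bonded to N4, and N4 is bonded to O3, with a formal positive charge on N4 and a formal negative charge on O3. In `COC(=O)[C:2](CO)=[CH2:7]` the double bond runs between C2 and C7. C2 bears the ester group and the hydroxymethyl group, and C7 is a bare methylene end.

Each partner offers two reacting ends, so we have a fork. On the path we call substituted carbon at oxygen, C9-C7 forms and O3-C2 forms, and we arrive at `CC[C:9]1=[N:4][O:3][C@:2](CO)(C(=O)OC)[CH2:7]1`. There O3 is bonded to C2, the carbon with both groups, and C7 is a ring methylene between C2 and C9. On the path we call substituted carbon at carbon, C9-C2 forms and O3-C7 forms, and we arrive at `CC[C:9]1=[N:4][O:3][CH2:7][C@:2]1(CO)C(=O)OC`. There C2 is bonded to C9, and C7 is a ring methylene between C2 and O3. Two bonds form on each path, the alkene bond between C2 and C7 drops to a single bond, the triple bond between C9 and N4 drops to a double bond, and each product has a ring of five atoms.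

Before any number, we hear a forecaster who looked at the structures alone. The forecaster mistook C9 for the nucleophilic end of the dipole, which in a nitrile oxide is the oxygen, and reasoned that O3 would be the slender end. The forecaster argued that the ester group should draw electron density away from C7 and, on that mistaken view of the dipole, that C7 should be the natural site for C9. It reasoned that C2 would be shielded by its two substituents and less inviting to C9. It also reasoned that the other pairing would bring C9 and its ethyl group onto C2 and, on the same mistaken view of the dipole, would mismatch the polarity of the partners. The forecaster expected that the substituted carbon at oxygen path would have the lower barrier and that a distinct gap would separate the two paths.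

What follows is electronic energy at ωB97M-V/def2-TZVP on geometries from B3LYP-D3(BJ)/def2-SVP in the gas phase wherever nothing else is named, with each barrier counted from the separated molecules. As to the ordering of the two paths, the blind forecast that the substituted carbon at oxygen path would have the lower barrier does not hold: the barrier in electronic energy above the separated molecules at ωB97M-V/def2-TZVP//B3LYP-D3(BJ)/def2-SVP in the gas phase on the substituted carbon at carbon path, 9.0 kcal/mol, is lower than that on the substituted carbon at oxygen path, 10.1 kcal/mol. The blind forecast of 3.5 kcal/mol for the gap by which the substituted carbon at oxygen path would lie below the other, both barriers taken in electronic energy above the separated molecules at ωB97M-V/def2-TZVP//B3LYP-D3(BJ)/def2-SVP in the gas phase, came out 4.6 kcal/mol too large.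

Now we walk up to each saddle point and look at the atoms. On both paths the reacting atoms form a ring of five atoms at the transition state, with the ester carbonyl group and the reacting C2-C7 double bond in an s-trans arrangement. How far have the new bonds come? Charges are IAO charges and bond orders are Wiberg bond orders in the IAO basis, at B3LYP-D3(BJ)/def2-SVP. Take the pairing of C9 with C7: the optimised structure has 2.14 Å for C9-C7 and 2.42 Å for O3-C2 at the transition state of the substituted carbon at oxygen path. Now the pairing of C9 with C2, where the saddle point has 2.27 Å for C9-C2 and 2.11 Å for O3-C7 at the transition state of the substituted carbon at carbon path. The transition state is early in both paths.

Back to the fork on the board: the substituted carbon at carbon path is favoured over the substituted carbon at oxygen path, of the paths computed. In numbers, the barrier in electronic energy above the separated molecules at ωB97M-V/def2-TZVP//B3LYP-D3(BJ)/def2-SVP in the gas phase of the substituted carbon at carbon path lies 1.1 kcal/mol below that of the substituted carbon at oxygen path.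

What sets the two saddle points apart in their charges? We begin at the oxygen end, where the charge on O3 at the transition state of the substituted carbon at oxygen path, -0.32 e, and that at the transition state of the substituted carbon at carbon path, -0.30 e, are about the same. Across the ring, C9 carries 0.05 e on C9 at the transition state of the substituted carbon at oxygen path in the one pairing and 0.07 e on C9 at the transition state of the substituted carbon at carbon path in the other. Turning to the alkene carbons, the pairing of C9 with C7 has -0.28 e on C7 at the transition state of the substituted carbon at oxygen path and -0.03 e on C2. The pairing of C9 with C2 has -0.20 e on C7 at the transition state of the substituted carbon at carbon path and -0.10 e on C2.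

Beyond the saddle points lie the two ring products, and we compare them with the starting molecules. The reaction energy in electronic energy between the separate, relaxed molecules of the two sides at ωB97M-V/def2-TZVP//B3LYP-D3(BJ)/def2-SVP in the gas phase on the substituted carbon at oxygen path, -49.7 kcal/mol, is lower than that on the substituted carbon at carbon path, -47.0 kcal/mol. We end on the two barriers once more, where the barrier in electronic energy above the separated molecules at B3LYP-D3(BJ)/def2-SVP in the gas phase on the substituted carbon at carbon path, 3.0 kcal/mol, is lower than that on the substituted carbon at oxygen path, 4.9 kcal/mol.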